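I start from the drawing: `Fc1c(F)c(F)c([C@H:6]2[CH2:5][C:7](c3ccccc3)=[N:8]2)c(F)c1F>>Fc1c(F)c(F)c(/[CH:6]=[N:8]/[C:7](c2ccccc2)=[CH2:5])c(F)c1F`. I read the ring now. C5, C6, C7 and N8 make a four-membered ring. C5 is a bare methylene with two hydrogens. C6 carries one hydrogen and the pentafluorophenyl group, and it is the stereocentre of the reactant. C7 carries the phenyl group and is double-bonded to N8, which bears no hydrogen.

As drawn, from left to right, this step is a four-electron ring opening of a 1-azetine.

As drawn, C5-C6 breaks. C7-N8 drops to a single bond. N8-C6 rises to a double bond. C5-C7 rises to a double bond. The ring is gone on the right-hand side. An open chain runs from the methylene end through C7 and N8 to C6. The phenyl group stays on C7, and the pentafluorophenyl group stays on C6.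

Now I ask about the saddle point of this step. How high is the barrier? From where do I count it? What do other levels give on the same geometries? Where does the step end?

I need a convention before any number. Energies are given in electronic energy at ωB97M-V/def2-TZVP//B3LYP-D3(BJ)/def2-SVP in the gas phase, unless something else is named, and a barrier is counted from the reactant at its lowest located minimum. For this step the calculation lands on a barrier in electronic energy above the reactant at its lowest located minimum at ωB97M-V/def2-TZVP//B3LYP-D3(BJ)/def2-SVP in the gas phase that comes to 34.2 kcal/mol.

Next, the starting point. The minimum at the reactant end of the path is a starting point of its own. Counting from it, I have a barrier in electronic energy above the minimum at the reactant end of the path at ωB97M-V/def2-TZVP//B3LYP-D3(BJ)/def2-SVP in the gas phase that comes to 34.2 kcal/mol.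

Now the level of theory. I keep the geometries and change only the energy method. On the geometries optimised at B3LYP-D3(BJ)/def2-SVP, the saddle point's and those of the minima on both sides, the barrier in electronic energy above the reactant at its lowest located minimum in the gas phase comes to 29.9 kcal/mol at B3LYP-D3(BJ)/def2-SVP, 30.4 kcal/mol at B3LYP/6-31G(d), 30.5 kcal/mol at B3LYP-D3(BJ)/6-31G(d), 33.8 kcal/mol at M06-2X/6-311+G(d,p) and 34.2 kcal/mol at ωB97M-V/def2-TZVP.

I hold three of these against the level of the geometries, one at a time. Going from B3LYP-D3(BJ)/def2-SVP to B3LYP/6-31G(d)//B3LYP-D3(BJ)/def2-SVP, in electronic energy in the gas phase, moves the barrier, counted from the reactant at its lowest located minimum, by 0.5 kcal/mol, which counts as about the same. I note that and take the next one. Going from B3LYP-D3(BJ)/def2-SVP to B3LYP-D3(BJ)/6-31G(d)//B3LYP-D3(BJ)/def2-SVP, in electronic energy in the gas phase, moves the barrier, counted from the reactant at its lowest located minimum, by 0.6 kcal/mol, which counts as about the same. One comparison remains. Going from B3LYP-D3(BJ)/def2-SVP to M06-2X/6-311+G(d,p)//B3LYP-D3(BJ)/def2-SVP, in electronic energy in the gas phase, raises the barrier, counted from the reactant at its lowest located minimum, by 3.9 kcal/mol.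

Now I go to where the step leads, the open chain. The step ends with a -4.7 kcal/mol reaction energy in electronic energy between the minima at the two ends of the path at B3LYP-D3(BJ)/def2-SVP in the gas phase. The path closes on a 1.0 kcal/mol reaction energy in electronic energy between the minima at the two ends of the path at ωB97M-V/def2-TZVP//B3LYP-D3(BJ)/def2-SVP in the gas phase.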